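On seeing `[H]/N=C(\CC)CN` beside `C=N`, the forecaster pictured a double group transfer in a single motion. It reasoned that an ethyl carbon and a hydrogen would be handed from one molecule to the other around a ring of six reacting atoms.

Which bonds change? In the labelled reaction `C[CH2:5]/[C:2](CN)=[N:6]\[H].[NH:1]=[CH2:8]>>NC[C:2]#[N:6].C[CH2:5][CH2:8][NH2:1]`, C8-C5 forms and N1-H6 forms, while C5-C2 breaks and H6-N6 breaks. The products are `N#CCN` and `CCCN`.

Where would the cost lie? The forecaster judged that moving a hydrogen between two nitrogens should be easy. It reasoned that the carbon transfer would be the expensive part, since a saturated carbon would have to be shared between two carbons with poor overlap. It argued that a whole carbon-carbon bond would have to be given up as well. The forecaster thought that the aminomethyl group would offer hardly any help to the forming cyano group. It expected an energy release from the new nitrile and the two new single bonds, and it expected that release to trim the barrier only somewhat. On this reasoning the forecaster guessed a barrier above that of a simple hydrogen shift.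

Where would the hydrogen sit? The forecaster pictured H6 roughly between the two nitrogens, and it expected H6 to be somewhat closer to the nitrogen that gives it up. It thought that the carbon transfer would stand at a like stage, so it expected a central transition state.

What does the saddle point look like? The calculation gives C8-C5 at 2.42 Å and N1-H6 at 1.08 Å and C5-C2 at 2.02 Å and H6-N6 at 1.62 Å at the transition state.

How far has each bond changed there? For what comes next, bond orders are Wiberg bond orders in the IAO basis and charges are IAO charges, at B3LYP-D3(BJ)/def2-SVP on the data set's geometries. On the two bonds to carbon: C8-C5 stands at 31% of its change in bond order at the transition state, and C5-C2 stands at 51% of its change in bond order. On the two bonds to hydrogen: N1-H6 stands at 75% of its change in bond order, and H6-N6 stands at 79% of its change in bond order. The carbon transfer thus lags behind the hydrogen transfer, though the forecaster had expected the two to stand at a like stage. For the four as a group, on average the four forming and breaking bonds stand at 59% of their change in bond order. The calculation also gives a synchronicity of 0.80 at the transition state.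

How high is the barrier? On the convention: unless something else is named, an energy here is an electronic energy at B3LYP-D3/TZVP in the gas phase, and a barrier is counted from the separate reactants, each as the data set optimised it on its own. The RGD1 data set reports no path followed from this saddle point at a DFT level; it assigned the saddle point to this reaction with a trained classifier; the energies, at B3LYP-D3/TZVP, are the set's own, and the bond orders and charges are ours, at B3LYP-D3(BJ)/def2-SVP on the set's geometries. The calculation gives a 64.6 kcal/mol barrier in electronic energy at B3LYP-D3/TZVP in the gas phase (above the separate reactants, each as the data set optimised it on its own). For the balance of the two sides it gives a -12.5 kcal/mol reaction energy in electronic energy at B3LYP-D3/TZVP in the gas phase (between the molecules of the two sides, each as the data set optimised it on its own). For the way back it gives a 77.1 kcal/mol reverse barrier in electronic energy at B3LYP-D3/TZVP in the gas phase (above the separate products, each as the data set optimised it on its own).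

What became of the forecast, item by item? On the barrier: the blind forecast of 42.0 kcal/mol for the barrier in electronic energy at B3LYP-D3/TZVP in the gas phase (above the separate reactants, each as the data set optimised it on its own) lies 22.6 kcal/mol under the calculated value. On the forming bond to hydrogen: the blind forecast of 1.40 Å for N1-H6 at the transition state is 0.32 Å longer than the calculated value. On the breaking bond to hydrogen: the forecast of 1.22 Å for H6-N6 is 0.40 Å shorter than the calculated value. On the position of the transition state: the blind forecast that the transition state would be central holds: the transition state is central.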